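Study notes, beginning with what sits on the reacting atoms in `c1(ccc(c(F)c1C(=O)N)O[C@@H](C)c1nc(-c2ccc(OC(F)(F)F)cc2)[c:4](o1)[Cl:2])F.[O-:5][c:7]1ccc(F)cc1>>Fc1cc[c:7]([O:5][c:4]2c(-c3ccc(OC(F)(F)F)cc3)nc([C@@H](Oc3ccc(c(c3F)C(N)=O)F)C)o2)cc1.[Cl-:2]`: C4 bears Cl2, and its ring neighbours are the ring oxygen and the ring carbon that carries the aryl group with the trifluoromethoxy group. The ring is five-membered, with one oxygen and one nitrogen. The remaining ring carbon, between that oxygen and that nitrogen, carries the side chain with the amide group. On the other partner, O5 is the anionic oxygen on C7, and the fluorine stands para to it. As drawn, C4-O5 forms and C4-Cl2 breaks, and chloride is the second product.

The change drawn is an attack by an anionic nucleophile on a halogen-bearing aromatic carbon.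

From the structures one would expect limited help from the ring, which should accept charge poorly. The forecaster expected one concerted displacement, with oxygen entering as chloride begins to leave. The forecaster judged the phenoxide a weak nucleophile, softened by its para fluorine. The forecaster assumed that the two partners would bind strongly, and that this binding would be partly given up at the ring carbon. It reasoned that charge would also have to be concentrated on the ring. The forecaster inferred a figure for the barrier from these costs. The forecaster pictured a long new carbon-oxygen bond at the saddle point. It expected a stretched carbon-chlorine bond there, with chloride partly departed.

Now the calculation. For the breaking bond, it has C4-Cl2 measuring 1.69 Å at the start of the path. How long are the two reacting bonds at the transition state? The optimised structure has 1.83 Å for C4-O5 and 1.75 Å for C4-Cl2 at the saddle point. The forecast of 1.85 Å for C4-O5 is 0.02 Å longer than the calculated value. As to the leaving chlorine, the guess of 2.10 Å for C4-Cl2 is 0.35 Å longer than the calculated value. For the new bond, the other picture has C4-O5 of length 1.34 Å at the path's end.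

Charges and Wiberg bond orders are those of GFN2-xTB. The saddle point carries C4-O5 with a bond order of 0.43 in the transition state and C4-Cl2 with a bond order of 0.94, next to C7-O5 with a bond order of 1.21. Which partner gives electrons? The 4-fluorophenoxide has given up charge at the transition state, and the substrate has taken up charge at the saddle point.

Next, the energies. Numbers mean gas-phase free energy (298 K and 1 atm, low modes treated after Grimme), measured from the complex of both partners, unless said otherwise. Behind the energies and coordinates stands a neural network potential, OrbMol v2. For the height of this step, the calculation gives a barrier of 11.6 kcal/mol. The blind forecast of 24.0 kcal/mol for the barrier lies 12.4 kcal/mol over the calculated value. And the overall energy of the step? The calculation finds a reaction energy that comes to -17.8 kcal/mol between the minima at either end, the products staying together as one complex. One starting conformer lies behind the barrier. The potential mimics ωB97M-V with def2-TZVPD. The energy of the saddle point was lowered by three tenths of a kcal/mol, a correction fitted to DFT on steps of this kind.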